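The groups on and next to the reacting atoms can be read from the drawing: `C/[N+:6]([CH2-:4])=[CH:2]\C#N.FC(F)(F)[C:3]#[CH:7]>>C[N:6]1[CH2:4][CH:7]=[C:3](C(F)(F)F)[C@@H:2]1C#N`. As drawn, from left to right, this step is a 1,3-dipolar cycloaddition of an azomethine ylide to an alkyne.

In the ylide `[CH2-:4]/[N+:6](C)=[CH:2]/C#N`, N6 carries a methyl group and the formal positive charge, and it stands between two carbons. One of them is C4, a methylene end with two hydrogens and the formal negative charge. The other is C2, joined to N6 by a double bond, and it bears one hydrogen and a cyano group. The two carbon ends of the ylide differ as drawn: C2 has a cyano group, and C4 has hydrogens alone. The alkyne `[CH:7]#[C:3]C(F)(F)F` has C3 and C7 joined by a triple bond, with a trifluoromethyl group on C3 and a hydrogen on C7. Its two ends differ as well.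

The labels pair these ends in one way. C2 meets C3, which brings the carbon with the cyano group to the carbon with the trifluoromethyl group, and C4 meets C7, which brings the methylene end to the carbon with the hydrogen. Two bonds form in this step: C2-C3 and C4-C7.

The product `C[N:6]1[CH2:4][CH:7]=[C:3](C(F)(F)F)[C@@H:2]1C#N` has a five-membered ring, closed through N6 by these two new bonds, and it carries no formal charges. C3 and C7 are now joined by a double bond within the ring, and C2 and N6 by a single bond. C2 now bears four different groups, and the drawing gives it a defined configuration.

Geometries from B3LYP-D3(BJ)/def2-SVP; on them electronic energies in the gas phase, barriers from the complex of the two partners. The barriers here count from the complex to which the two molecules first bind: at B3LYP-D3(BJ)/def2-SVP it lies 5.9 kcal/mol below them, and from them the barrier would read -4.2 kcal/mol, a negative number. The depth of the complex is no sharp number here: in a double-zeta basis close partners borrow each other's basis functions, and that lowers both the complex and the transition state by a few kcal/mol against the separated molecules. 1.7 kcal/mol at B3LYP-D3(BJ)/def2-SVP, 2.2 kcal/mol at ωB97M-V/def2-TZVP: this step's barrier moves by +0.5 kcal/mol between the two. The 137 steps of its class computed alike show +1.1 kcal/mol in the median for that change, eight of ten between 0.0 kcal/mol and +1.7 kcal/mol: this step lies inside that span. A next step of this class computed alike: its barrier at B3LYP-D3(BJ)/def2-SVP plus the class's median, give or take 1.1 kcal/mol, is what to expect at ωB97M-V/def2-TZVP: it held in eight of ten or more of these steps. For this step the sum is 2.8 kcal/mol and the barrier at ωB97M-V/def2-TZVP 2.2 kcal/mol: 0.6 kcal/mol apart, within the allowance; taken as it is, the barrier at B3LYP-D3(BJ)/def2-SVP misses that at ωB97M-V/def2-TZVP by 0.5 kcal/mol; this step is itself among the 137 steps counted.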